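Start with the reaction as drawn, `O=[C:6]=[CH:5]F.O=[C:2]=[CH:8]C(F)(F)F>>O=[C:6]1[C@H:5](F)[C:2](=O)[C@@H:8]1C(F)(F)F`, and read off which groups sit on or next to the reacting atoms. As drawn, from left to right, this step is a [2+2] cycloaddition of two ketenes to a cyclobutane-1,3-dione. What does the left-hand molecule carry? It is fluoroketene: C6 is the central ketene carbon, double-bonded to its oxygen on one side and to C5 on the other, and C5 bears one fluorine and one hydrogen. And the right-hand molecule? It is trifluoromethylketene: C2 is its central carbon, double-bonded to its own oxygen and to C8, and C8 bears one hydrogen and the trifluoromethyl group. Notice where the fluorines stand, then. You find one directly on the reacting carbon C5, while the three of the other ketene sit one atom away from the reacting carbon C8. Now pair the atoms, as you would on the board. C5 meets C2, and C5-C2 is a new bond. C6 meets C8, and C6-C8 is a new bond. Do you see the crossing? Each new bond joins the central carbon of one ketene to the substituted end of the other. How many bonds form? Two, and none breaks. What becomes of the old carbon-carbon double bonds? C5-C6 drops to a single bond, and C8-C2 drops to a single bond. New in the product is a four-membered ring of carbon atoms, in which the carbonyl carbons C6 and C2 alternate with C5 and C8, and both C5 and C8 are drawn with a defined configuration. Geometries from B3LYP-D3(BJ)/def2-SVP; on them electronic energies in the gas phase, barriers from the separated molecules. Between B3LYP-D3(BJ)/def2-SVP and B3LYP-D3(BJ)/def2-TZVP this step's barrier moves by +1.9 kcal/mol: from 9.9 kcal/mol to 11.8 kcal/mol. In its class, 99 steps computed alike, the same change comes to +3.0 kcal/mol in the median and to between +1.7 kcal/mol and +4.0 kcal/mol in eight of ten: this step lies inside that span. Add the class's median to a barrier at B3LYP-D3(BJ)/def2-SVP: in eight of ten or more of these steps the sum lay within 1.3 kcal/mol of the barrier at B3LYP-D3(BJ)/def2-TZVP; on a next step of the class allow for as much. For this step too the sum came within the allowance: 12.9 kcal/mol, 1.1 kcal/mol from its barrier at B3LYP-D3(BJ)/def2-TZVP; without the median added the miss is 1.9 kcal/mol; this step is itself among the 99 steps counted.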